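Which bonds have to be made and which broken in `CCC[C:4]1=[CH:3]CCC[C@H:2]1[N:8]=[N+:7]=[N-:5]>>CCC[C:4]1=[CH:2]CCC[C@@H:3]1[N:5]=[N+:7]=[N-:8]`? N5-C3 has to form and N8-C2 has to break. The step drawn here, read from left to right, is a [3,3]-sigmatropic shift of an allylic azide (Winstein rearrangement). The two sides of this step are mirror images of one molecule, which a drawing without stereo marks does not show: the step is degenerate.

What do you have on the left? The reactant is a cyclohexene: a six-membered carbon ring with one double bond. That double bond is C4-C3, and C4 carries a propyl chain. C4 is bonded in the ring to C2, which carries the azide group and one hydrogen. C3 carries one hydrogen. Read the azide outward from the ring and you meet N8, then N7, then N5, so N5 is the terminal nitrogen with the formal negative charge and N7 the central one with the formal positive charge.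

And on the right? The product is a cyclohexene too, and its azide group stands on C3, bonded through N5, beside the hydrogen of that carbon. N8 is the terminal nitrogen here, with the formal negative charge. What happens to the ring double bond? C4-C3 drops to a single bond and C2-C4 rises to a double bond.

The geometries come from B3LYP-D3(BJ)/def2-SVP and stay the same at both levels; each reaction energy is taken between the reactant and the product, each at its lowest located minimum; the energies are electronic, in the gas phase. For this step the calculation gives a reaction energy of -0.7 kcal/mol at B3LYP-D3(BJ)/def2-SVP and of -0.1 kcal/mol at ωB97M-V/def2-TZVP: the reaction energy shifts by +0.6 kcal/mol. Within the class, over 108 counted steps, the same change of level shifts the reaction energy by -1.6 kcal/mol in the median, by -2.5 kcal/mol to -0.5 kcal/mol in eight of ten; this step, not one of those counted, lies over that span. On a further step of the class, take 1.6 kcal/mol off the value at B3LYP-D3(BJ)/def2-SVP, and the result estimates its reaction energy at ωB97M-V/def2-TZVP; the margin is 1.1 kcal/mol, as far as that span reaches from the median; the margin is on the shift between the two levels alone, not on how accurate either level is. For this step the rule yields -0.7 kcal/mol less 1.6 kcal/mol, that is -2.3 kcal/mol, against -0.1 kcal/mol at ωB97M-V/def2-TZVP, a gap of 2.2 kcal/mol, outside the margin.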